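In `c12ccc(cc1O[CH2:1]/[C:4](=[CH:2]\c1nc[nH]c1)C2=O)OC.c1c2c(ccc1)C(=O)[N:7](C2=O)[O:6]>>c1cc2C(=O)/[C:4]([CH:1]Oc2cc1OC)=[CH:2]/c1c[nH]cn1.c1ccc2C([N:7](C(=O)c2c1)[OH:6])=O`, C1 on the left is a methylene inside the ring, carrying H1 and one other hydrogen. One neighbour of C1 is the ring oxygen, and that oxygen sits on the benzene ring, which also bears the methoxy group. The other neighbour of C1 is C4. C4 holds the ketone carbonyl and the double bond to C2, and C2 bears the imidazole ring. That puts an ether oxygen on one side of C1 and, on the other, a carbon with both a carbonyl and a double bond. In the phthalimide oxyl, O6 sits on N7 and is drawn with the unpaired electron, and N7 is flanked by two carbonyl groups.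

Comparing the two sides of the arrow, C1-H1 breaks and H1-O6 forms. On the right, C1 is drawn with the unpaired electron and its other hydrogen, and O6 bears the former H1.

The reaction is a hydrogen atom transfer to the phthalimide N-oxyl radical.

Several things are open. At the saddle point, how far has H1 got from C1, and how close to O6? The drawing keeps C1-C4 a single bond and C4-C2 a double bond on both sides; do their lengths stay put when C1 carries the unpaired electron next to that double bond? And what of N7-O6, the bond next to the oxygen that takes the hydrogen?

Take H1 to begin with. The computed structure shows H1-O6 measuring 1.32 Å and C1-H1 at 1.27 Å in the transition state. Beside those lengths stand C1-H1 measuring 1.08 Å at the reactant end and H1-O6 measuring 0.99 Å at the path's end.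

The neighbours of the reacting atoms come next. On the substrate side, the calculation shows C1-C4 measuring 1.50 Å in the path's first minimum, C1-C4 measuring 1.46 Å at the saddle point and C1-C4 measuring 1.37 Å at the product end. The double bond next door appears as C4-C2 measuring 1.34 Å at the path's start, C4-C2 measuring 1.36 Å at the saddle and C4-C2 measuring 1.42 Å in the path's last minimum. On the side of the phthalimide oxyl, the computed structures have N7-O6 of length 1.25 Å at the reactant end, N7-O6 measuring 1.32 Å at the saddle point and N7-O6 measuring 1.36 Å in the path's last minimum.

What does all of this cost, and where do the products lie against the reactants? Now the energies: barriers are counted from the complex of both partners, in gas-phase free energy (low modes after Grimme, 298 K, 1 atm). The origin of both energies and geometries is OrbMol v2, which is a neural network potential. The potential was trained to match ωB97M-V with def2-TZVPD. A small network taught on like steps at the potential's target DFT level adjusted the electronic energies and left the geometries unchanged. Moving H1 from C1 to O6 meets an 18.7 kcal/mol barrier. The step as drawn comes out with a reaction energy of -11.0 kcal/mol between the two end minima, where the products lie together as one complex. A single arrangement and conformer of the partners was followed, and a lower one is not ruled out. The drawing leaves out a hydrogen bond from the former H1 to a ring nitrogen (two bonds from C2), present at the end. The correction enters the electronic energy only, and the thermal terms are the potential's own.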